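This case opens at the reactant end of the path, with two molecules and every drawn bond still in place. The alkyne is `c1ccc(C[C:7]#[CH:8])nc1`: a six-membered ring with one nitrogen, a pyridine ring, carries a methylene group at the carbon next to that nitrogen. The methylene group is bonded to C7, and C7 is joined to C8 by a triple bond, with C8 holding one hydrogen. The sulfenic acid is `C[S:2][OH:1]`: a methyl group is bonded to S2, S2 to O1, and O1 to the hydrogen H1.

The reaction as drawn is `c1ccc(C[C:7]#[CH:8])nc1.C[S:2][OH:1]>>C[S@@:2]([C:7](Cc1ccccn1)=[CH2:8])=[O:1]`. As drawn, from left to right, this step is a syn addition of a sulfenic acid to an alkyne over five centres, giving the vinyl sulfoxide.

Setting the two sides against each other identifies the bonds at stake. C8-H1 forms, C7-S2 forms, and O1-H1 breaks. The hydrogen H1 thus leaves O1 and ends on C8, and S2 ends on C7. C8-C7 is drawn as a triple bond on the left and as a double bond on the right, and S2-O1 goes from a single bond to a double bond. On the right, S2 carries the methyl group, O1 and C7. C7 still holds the methylene group that leads to the pyridine ring, and C8 now has two hydrogens, one of them the former H1. The drawn structures name these changes, and they carry neither an energy nor a place on the path; for those the discussion turns to the calculation.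

From here on, the level is B3LYP-D3(BJ)/def2-SVP in the gas phase, the energies are given in electronic energy and a barrier is counted from the complex of the two partners, unless something else is named. Throughout, charges are IAO charges and bond orders are Wiberg bond orders in the IAO basis.

Take the three bonds by their labels: C8-H1, C7-S2 and O1-H1. The point at 3% of the stretch of the path in which the bonds change has an electronic energy at B3LYP-D3(BJ)/def2-SVP in the gas phase of 5.9 kcal/mol above the complex of the two partners, with 1.90 Å for C8-H1 (bond order 0.07), 2.81 Å for C7-S2 (0.06), 0.99 Å for O1-H1 (0.80).

How high is the climb from the complex of the two partners? The calculation finds a 15.6 kcal/mol barrier at B3LYP-D3(BJ)/def2-SVP in the gas phase, in electronic energy, above the complex of the two partners. Beside it stands a 19.2 kcal/mol barrier at ωB97M-V/def2-TZVP//B3LYP-D3(BJ)/def2-SVP in the gas phase, in electronic energy, above the complex of the two partners.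

Where does the transition state lie? The transition state lies at 51% of the stretch of the path in which the bonds change.

How far have the bonds come at the transition state? Early or late is judged here by the bond orders: on average the three forming and breaking bonds have come 40% of their way at the transition state (early under 40%, late over 60%), which makes it central; the place on the way, in per cent of the stretch, is a second measure. Along the path the bonds change in one stage.

The same three labels, C8-H1, C7-S2 and O1-H1, can now be read again. The point at 51% of the stretch of the path in which the bonds change has an electronic energy at B3LYP-D3(BJ)/def2-SVP in the gas phase of 15.6 kcal/mol above the complex of the two partners, with 1.46 Å for C8-H1 (bond order 0.36), 2.37 Å for C7-S2 (0.39), 1.15 Å for O1-H1 (0.52).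

The path goes on beyond the point at 51% of that stretch: the energy there is still 32.9 kcal/mol above the minimum at the product end of the path. The step has a reaction energy of -17.3 kcal/mol at B3LYP-D3(BJ)/def2-SVP in the gas phase, in electronic energy, between the minima at the two ends of the path.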